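`CC[C:4](CC)=[C:6]=O.CO[C:1]#[CH:7]`

Which bonds must be made and which must give way, among C4-C7, C6-C1, C4-C6 and C1-C7? Read them off the drawing: `CC[C:4](CC)=[C:6]=O.CO[C:1]#[CH:7]>>CC[C:4]1(CC)[C:6](=O)[C:1](OC)=[CH:7]1`. The step drawn here, read from left to right, is a [2+2] cycloaddition of a ketene with an alkyne to a cyclobutenone.

Take the left side. The ketene has C4 doubly bonded to C6, and C6 doubly bonded to oxygen. C4 carries two ethyl groups and no hydrogen. The alkyne has its triple bond between C1 and C7; C1 carries a methoxy group through its oxygen, and C7 carries one hydrogen. What stands on the right? One molecule, a cyclobutenone whose four ring atoms run C4, C6, C1, C7. Which bonds are new? C4-C7 forms, joining the ethyl-bearing carbon of the ketene to the hydrogen-bearing end of the alkyne. C6-C1 forms, joining the carbonyl carbon to the methoxy-bearing end. Does anything break outright? No pair of atoms comes apart. C4-C6 drops to a single bond, and C1-C7, triple on the left, is a double bond on the right. And C4? It now has four carbon neighbours: one from each ethyl group, then C6 and C7.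

Reaction energies are differences between the separate, relaxed molecules of the two sides; electronic energies in the gas phase are used throughout; the two levels differ in how the energy is computed, not in the structures: the geometries are those of B3LYP-D3(BJ)/def2-SVP. The reaction energy of this step is -55.2 kcal/mol at B3LYP-D3(BJ)/def2-SVP, -53.5 kcal/mol at ωB97M-V/def2-TZVP; that is a shift of +1.7 kcal/mol. Among the 108 steps counted for this class, the median shift is +2.4 kcal/mol, with eight of ten between +0.3 kcal/mol and +3.7 kcal/mol; this step is among those counted and lies inside that span. As to a further step of the class, its reaction energy at B3LYP-D3(BJ)/def2-SVP plus 2.4 kcal/mol stands for the one at ωB97M-V/def2-TZVP, usually to within 2.1 kcal/mol, as far as that span reaches from the median; such a margin covers the move from one level to the other and says nothing of the error left at the second; in this class the margin exceeds half of the median shift (2.1 kcal/mol against 2.4 kcal/mol): eight of ten counted steps shift the same way, by anything from +0.3 kcal/mol to +3.7 kcal/mol, so the rule gives the direction rather than the size. This step by the rule: -55.2 kcal/mol plus 2.4 kcal/mol comes to -52.8 kcal/mol; the calculation at ωB97M-V/def2-TZVP has -53.5 kcal/mol, 0.7 kcal/mol away, inside the margin; if the 2.4 kcal/mol is left out, the gap comes to 1.7 kcal/mol.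

How often such an estimate holds was counted on some computed cases of the class; for further cases it may hold less often.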